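`Fc1ccccc1[C:3]#[N+:7][S-:9].C/[CH:5]=[CH:4]\C=O`

Let us start with what sits on the reacting atoms. C3 carries a phenyl ring with a fluorine on the ring carbon next to the point of attachment, and a triple bond joins C3 to N7. N7 carries S9 at the end of the chain; as drawn, N7 has the formal positive charge and S9 the formal negative one. On the other molecule a double bond joins C5 and C4. C5 carries a methyl group, and C4 carries the aldehyde group. Each of these two carbons also has one hydrogen.

We write the whole step on the board: `Fc1ccccc1[C:3]#[N+:7][S-:9].C/[CH:5]=[CH:4]\C=O>>C[C@@H:5]1[C:3](c2ccccc2F)=[N:7][S:9][C@@H:4]1C=O`.

As drawn, from left to right, this step is a 1,3-dipolar cycloaddition of a nitrile sulfide to an alkene.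

Now we read the two sides against each other. C3-C5 forms, and S9-C4 forms. C5-C4 drops to a single bond. The triple bond C3-N7 of the reactant is drawn as a double bond in the product. The product as drawn holds a five-membered ring, and it carries no formal charges. The fluorinated ring, the methyl group and the aldehyde group all stay on their carbons, and those carbons are now ring atoms.

That leaves several matters open, and we put them on the board as questions. How high is the barrier? Where on the path does the transition state lie? How do the new contacts stand at that point? And do C3-C5 and S9-C4 change together or one after the other?

Bond orders are Wiberg bond orders in the IAO basis. Unless something else is named, an energy here is an electronic energy at B3LYP-D3(BJ)/def2-SVP in the gas phase, and a barrier is counted from the complex of the two partners.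

We look at the two atom pairs that carry the new bonds, C3 with C5 and S9 with C4. In the calculation, at 2% of the stretch of the path in which the bonds change the electronic energy at B3LYP-D3(BJ)/def2-SVP in the gas phase is 7.9 kcal/mol above the complex of the two partners, with C3-C5 at 2.63 Å (bond order 0.06), S9-C4 at 3.01 Å (0.05).

Next we go to the saddle point and read the same two pairs. The transition state comes at 33% of the stretch of the path in which the bonds change. There we find that at 33% of the stretch of the path in which the bonds change the electronic energy at B3LYP-D3(BJ)/def2-SVP in the gas phase is 13.0 kcal/mol above the complex of the two partners, with C3-C5 at 2.18 Å (bond order 0.32), S9-C4 at 2.76 Å (0.21).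

The climb to this saddle point comes out as a barrier of 13.0 kcal/mol in electronic energy above the complex of the two partners at B3LYP-D3(BJ)/def2-SVP in the gas phase, and beside it we write a barrier of 15.7 kcal/mol in electronic energy above the complex of the two partners at ωB97M-V/def2-TZVP//B3LYP-D3(BJ)/def2-SVP in the gas phase.

Judged by how far the bond changes have come, the transition state is early.

Now the two new bonds, each on its own line of the board. C3-C5 is half changed at 43% of the stretch of the path in which the bonds change, and S9-C4 is half changed at 55% of that stretch.

Along the path the bonds change in one stage.

One more point remains to look at, where the stretch closes, and again our eyes go to the same two pairs of atoms. On the computed path, at 100% of the stretch of the path in which the bonds change the electronic energy at B3LYP-D3(BJ)/def2-SVP in the gas phase is 20.8 kcal/mol below the complex of the two partners, with C3-C5 at 1.54 Å (bond order 0.96), S9-C4 at 2.04 Å (0.84).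

At 100% of that stretch the path is not yet at its end: the energy there lies 7.4 kcal/mol above the minimum at the product end of the path.

The path carries a reaction energy of -28.2 kcal/mol in electronic energy between the minima at the two ends of the path at B3LYP-D3(BJ)/def2-SVP in the gas phase. On the same geometries the more reliable ωB97M-V/def2-TZVP gives this step a reaction energy of -40.3 kcal/mol.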